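Student: Which bonds change when this chlorinated pyrone meets this alkyne, how far is its barrier corrected, and what margin do I keep for a further reaction?

Tutor: Let us start from the drawn reaction, `O=c1o[cH:6][c:9](Cl)[cH:2][cH:8]1.COC(=O)[C:5]#[C:7]C(F)(F)F>>COC(=O)[C:5]1=[C:7](C(F)(F)F)[C@@H:8]2C(=O)O[C@H:6]1[C:9](Cl)=[CH:2]2`, and read off what sits where.

As drawn, from left to right, this step is a Diels-Alder reaction of a 2-pyrone with an alkyne.

The pyrone is a six-membered ring holding one oxygen and one carbonyl carbon, and these two are bonded to each other. The other ring atoms are carbons, running C6, C9, C2, C8. C6 stands next to the ring oxygen and bears a hydrogen. C8 stands next to the carbonyl carbon and also bears a hydrogen. C9 bears the chlorine, and C2 bears a hydrogen. As drawn, the ring has its carbon-carbon double bonds at C9-C6 and C8-C2.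

In the alkyne, a triple bond joins C5 and C7. C5 bears a methyl ester group, and C7 bears a trifluoromethyl group.

Two bonds form. C8-C7 joins the pyrone carbon next to the carbonyl to the alkyne carbon with the trifluoromethyl group. C6-C5 joins the pyrone carbon next to the ring oxygen to the alkyne carbon with the ester group. Within the pyrone, C9-C6 drops to a single bond, C8-C2 drops to a single bond, and C2-C9 rises to a double bond. In the alkyne part, C7-C5 changes from a triple bond to a double bond.

The product holds a new all-carbon ring through C5, C7, C8, C2, C9 and C6, and the ring oxygen and carbonyl group of the old pyrone span C6 and C8 as a bridge. C9 now bears its chlorine on a double bond to C2, while C5 and C7 bear the ester and trifluoromethyl groups on theirs.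

In this class two molecules meet at the saddle point; level, geometries and harmonic frequencies: B3LYP-D3(BJ)/def2-SVP, gas phase; both barriers count from the separated molecules.

Vibrations keep half a quantum each even at absolute zero: the zero-point energy; its change on the way to the saddle point goes into the barrier.

The barrier goes from 10.7 kcal/mol in electronic energy to 11.3 kcal/mol with zero-point energy: by +0.6 kcal/mol.

In the 157 reactions counted for this class the median correction is +0.7 kcal/mol, four in five from +0.5 kcal/mol to +1.0 kcal/mol.

A margin of 0.3 kcal/mol around the electronic barrier plus 0.7 kcal/mol took in at least four in five of these reactions: keep it for a further reaction.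

This reaction's own sum, 11.4 kcal/mol, misses the computed 11.3 kcal/mol by 0.1 kcal/mol: inside the margin.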